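`C[C@H:1]([CH2:7]C#N)[N+:5](C)(C)[O-:9]`

The bonds to make and break, H7-O9, H7-C7 and C1-N5, all stand in `C[C@H:1]([CH2:7]C#N)[N+:5](C)(C)[O-:9]>>C/[CH:1]=[CH:7]/C#N.C[N:5](C)[OH:9]`. As drawn, from left to right, this step is a Cope elimination. The starting molecule is an amine oxide: N5 carries a formal positive charge, two methyl groups and C1, and O9, bound to N5 alone, carries the formal negative charge. C1 is a stereocentre bearing a methyl group, one hydrogen, N5 and C7. Its neighbour C7 is a methylene carbon bearing the cyano group and two hydrogens, one of them H7. O9 takes H7 from C7, and C1 lets go of N5. C7-C1 rises to a double bond, drawn trans, with the methyl group on C1 and the cyano group on C7. The second product is a neutral hydroxylamine, where O9 now bears the former H7 and N5 has lost its charge. Both barriers are electronic energies in the gas phase, counted from the reactant at its lowest located minimum, on geometries from B3LYP-D3(BJ)/def2-SVP. This step's barrier reads 11.6 kcal/mol at B3LYP/def2-SVP and 12.3 kcal/mol at B3LYP-D3(BJ)/def2-SVP, a move by +0.7 kcal/mol. The median move among 81 steps of its class computed alike is +0.7 kcal/mol; the middle eight tenths reach from -0.2 kcal/mol to +1.6 kcal/mol: this step lies inside that span. The median move of the class, +0.7 kcal/mol, falls short of the allowance in size, so the allowance weighs more; for a next step of this class computed alike, add the class's median to its barrier at B3LYP/def2-SVP and allow 0.9 kcal/mol either way for the barrier at B3LYP-D3(BJ)/def2-SVP: among the steps counted the allowance covered eight of ten or more. Taken as it is, this step's barrier at B3LYP/def2-SVP misses the one at B3LYP-D3(BJ)/def2-SVP by 0.7 kcal/mol; adding the median gives 12.3 kcal/mol and leaves 0.0 kcal/mol: within the allowance. The 81 steps counted include this step.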